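`[CH:2]#[N+:9][NH-:8].CC(C)N(C)[C:3]#[N:7]`

Bonds to make: C2-N7 and N8-C3, in `[CH:2]#[N+:9][NH-:8].CC(C)N(C)[C:3]#[N:7]>>CC(C)N(C)[c:3]1[nH:8][n:9][cH:2][n:7]1`. No bond is drawn as breaking. In one reactant C2 carries a hydrogen and is triple-bonded to N9. N9 holds the positive formal charge and is joined to N8, which carries a hydrogen and the negative formal charge. In the other reactant C3 bears the nitrogen with the methyl and isopropyl groups, and C3 is triple-bonded to N7. So C2 has to reach N7, and N8 has to reach C3. The drawn product has a ring of five atoms, running C3, N8, N9, C2, N7 and back to C3. C2-N9 and N7-C3 stand triple on the left and as ring bonds on the right. As drawn, from left to right, this step is a 1,3-dipolar cycloaddition of a nitrile imine to a nitrile.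

I settle where the structures come from. The saddle point and the minima on both sides were optimised at B3LYP-D3(BJ)/def2-SVP in gas phase, and every other level is a single point on those structures. At the saddle point the reacting atoms form a ring of five atoms.

Three things are open for me. How high is the saddle point at the level of the optimisation? What does each other level give on those same structures? How far does each of those numbers stand from the first?

I fix my terms now: what follows is electronic energy at B3LYP-D3(BJ)/def2-SVP in the gas phase wherever nothing else is named, with each barrier counted from the separated molecules. The calculation gives a barrier of 5.6 kcal/mol in electronic energy above the separated molecules at B3LYP-D3(BJ)/def2-SVP in the gas phase.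

Now I go through the other levels, one name after another. I start with the same basis set, where I get a barrier of 9.9 kcal/mol in electronic energy above the separated molecules at B3LYP/def2-SVP//B3LYP-D3(BJ)/def2-SVP in the gas phase. Another basis set brings a barrier of 5.5 kcal/mol in electronic energy above the separated molecules at B3LYP-D3(BJ)/6-31G(d)//B3LYP-D3(BJ)/def2-SVP in the gas phase. Another method brings a barrier of 11.0 kcal/mol in electronic energy above the separated molecules at M06-2X/def2-TZVP//B3LYP-D3(BJ)/def2-SVP in the gas phase. Two levels remain, and I take them one at a time. One brings a barrier of 11.0 kcal/mol in electronic energy above the separated molecules at ωB97X-D/def2-TZVP//B3LYP-D3(BJ)/def2-SVP in the gas phase. The other brings a barrier of 9.3 kcal/mol in electronic energy above the separated molecules at ωB97M-V/def2-TZVP//B3LYP-D3(BJ)/def2-SVP in the gas phase.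

What about the two ends of the path, reactants and ring product? I keep the same order. I begin with a -84.9 kcal/mol reaction energy in electronic energy between the separate, relaxed molecules of the two sides at B3LYP-D3(BJ)/def2-SVP in the gas phase. Next stands a -80.4 kcal/mol reaction energy in electronic energy between the separate, relaxed molecules of the two sides at B3LYP/def2-SVP//B3LYP-D3(BJ)/def2-SVP in the gas phase. Then comes a -83.6 kcal/mol reaction energy in electronic energy between the separate, relaxed molecules of the two sides at B3LYP-D3(BJ)/6-31G(d)//B3LYP-D3(BJ)/def2-SVP in the gas phase. My list goes on with a -84.0 kcal/mol reaction energy in electronic energy between the separate, relaxed molecules of the two sides at M06-2X/def2-TZVP//B3LYP-D3(BJ)/def2-SVP in the gas phase. Then I have a -85.8 kcal/mol reaction energy in electronic energy between the separate, relaxed molecules of the two sides at ωB97X-D/def2-TZVP//B3LYP-D3(BJ)/def2-SVP in the gas phase. It closes with a -86.8 kcal/mol reaction energy in electronic energy between the separate, relaxed molecules of the two sides at ωB97M-V/def2-TZVP//B3LYP-D3(BJ)/def2-SVP in the gas phase.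

Now I set each barrier beside the one from the optimisation level, again in that order.

Set against B3LYP-D3(BJ)/def2-SVP, B3LYP/def2-SVP//B3LYP-D3(BJ)/def2-SVP raises the barrier, counted from the separated molecules, by 4.3 kcal/mol, both in electronic energy in the gas phase. Next, set against B3LYP-D3(BJ)/def2-SVP, B3LYP-D3(BJ)/6-31G(d)//B3LYP-D3(BJ)/def2-SVP moves the barrier, counted from the separated molecules, by 0.1 kcal/mol, which counts as about the same, both in electronic energy in the gas phase. Then, set against B3LYP-D3(BJ)/def2-SVP, M06-2X/def2-TZVP//B3LYP-D3(BJ)/def2-SVP raises the barrier, counted from the separated molecules, by 5.4 kcal/mol, both in electronic energy in the gas phase. I go on: set against B3LYP-D3(BJ)/def2-SVP, ωB97X-D/def2-TZVP//B3LYP-D3(BJ)/def2-SVP raises the barrier, counted from the separated molecules, by 5.4 kcal/mol, both in electronic energy in the gas phase. And to close the list, set against B3LYP-D3(BJ)/def2-SVP, ωB97M-V/def2-TZVP//B3LYP-D3(BJ)/def2-SVP raises the barrier, counted from the separated molecules, by 3.7 kcal/mol, both in electronic energy in the gas phase.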